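Notes on this one, straight from the drawing: `CC/[CH:5]=[N+:4](/C)[O-:9].N#CC[C:8]#[CH:7]>>CC[C@H:5]1[N:4](C)[O:9][CH:7]=[C:8]1CC#N`. Groups come before anything else. On the nitrone, C5 bears an ethyl group and one hydrogen and is double-bonded to N4. N4 bears a methyl group and the formal positive charge, and O9, single-bonded to N4, has the formal negative charge. The partner is a terminal alkyne: C7 is the end carbon with its one hydrogen, and C8, the internal carbon, bears a cyanomethyl group, that is, a methylene linking C8 to the cyano group. Two bonds form in this reaction. C5-C8 forms between the carbon end of the nitrone and the substituted alkyne carbon, and O9-C7 forms between the oxygen and the terminal alkyne carbon. In the same step C5-N4 drops to a single bond and C8-C7 drops from a triple to a double bond. New in the product is a five-membered ring through C5, N4, O9, C7 and C8, with C5 now a stereocentre and the formal charges on N4 and O9 gone.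

This reaction's class has a card (the numbers of one class's reactions, counted together), which rests on 43 reactions of our own computing; each is, as drawn, a 1,3-dipolar cycloaddition of a nitrone to an alkyne; without exception they pair a nitrone with a terminal alkyne; of each the card counts the path that bonds the substituted carbon of the alkyne to the carbon end of the dipole. The card's members are told apart by the group on the nitrone's carbon and the group on the triple bond; no other drawn feature differs among them. Electronic energies throughout, at ωB97M-V/def2-TZVP//B3LYP-D3(BJ)/def2-SVP in the gas phase; barriers are measured from the separated molecules. From 7.8 kcal/mol to 16.5 kcal/mol run the middle eight tenths of the card's barriers; the median of all is 9.8 kcal/mol. Tried on its own members, each left out in turn, the median of the others misses the calculated barrier by 2.6 kcal/mol on the mean; 53% of these estimates lie within two kcal/mol. Estimated from the other members alone, this reaction's barrier is 9.6 kcal/mol. For this reaction the calculation gives a barrier of 12.1 kcal/mol. This barrier lies inside the span in which eight of ten of the card's barriers lie. The estimate missed by 2.5 kcal/mol, too low; that is about as large as the card's mean error of 2.6 kcal/mol. At the saddle point, the card has C5-C8 between 2.22 Å and 2.32 Å in eight of ten reactions and estimates 2.25 Å; calculated: 2.24 Å; the card has O9-C7 between 1.95 Å and 2.09 Å in eight of ten reactions and estimates 2.02 Å; calculated: 2.07 Å.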